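`CCOC(=O)c1ccc(/[C:1]([N:8]=[N+:3]=[N-:5])=[N:6]\C)cc1`

One position changes in this series: the carbon of the benzene ring that lies opposite the ring carbon bonded to C1. Five groups are tried there, ethoxycarbonyl, ethyl, difluoromethyl, isopropoxy and propyl, giving the reactants `CCOC(=O)c1ccc(/[C:1]([N:8]=[N+:3]=[N-:5])=[N:6]\C)cc1`, `CCc1ccc(/[C:1]([N:8]=[N+:3]=[N-:5])=[N:6]\C)cc1`, `C/[N:6]=[C:1](/[N:8]=[N+:3]=[N-:5])c1ccc(C(F)F)cc1`, `C/[N:6]=[C:1](/[N:8]=[N+:3]=[N-:5])c1ccc(OC(C)C)cc1` and `CCCc1ccc(/[C:1]([N:8]=[N+:3]=[N-:5])=[N:6]\C)cc1`. The remainder of each molecule is shared. C1 carries the benzene ring, a double bond to N6, which bears a methyl group, and a single bond to N8, the start of the azide chain that runs through N3 to N5. The azide is drawn with a positive N3 and a negative N5, and the product is drawn with no formal charges.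

For the ethoxycarbonyl member, the change is written `CCOC(=O)c1ccc(/[C:1]([N:8]=[N+:3]=[N-:5])=[N:6]\C)cc1>>CCOC(=O)c1ccc(-[c:1]2[n:8][n:3][n:5][n:6]2C)cc1`. The atoms that meet are the chain end and the nitrogen with the methyl group: N6-N5 forms, and it is the one new bond of the drawn reaction. Each product carries a five-membered ring of one carbon and four nitrogens, with the benzene ring attached to that carbon. C1-N8, N6-C1 and N3-N5 are present on both sides of the arrow, and what happens to them is a matter for the calculation. The discussion here covers this single step, from reactant to ring product, in each of the five members.

The differences lie outside this set of atoms. Each group stands across the benzene ring from the bond to C1 and touches none of C1, N3, N5, N6 or N8. As drawn, the five can be sorted by the atom that joins them to the ring. Ethoxycarbonyl, ethyl, difluoromethyl and propyl join through carbon, and isopropoxy joins through oxygen. Among those joined through carbon, ethoxycarbonyl has that carbon double-bonded to oxygen, difluoromethyl has it bearing two fluorines, and ethyl and propyl are chains of carbon and hydrogen that differ by one methylene unit.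

Three questions are open. How high is the climb to the transition state for each group? What is the reaction energy of each ring closure? And how far has the new bond come at the transition state?

For the energies, what follows is electronic energy at ωB97M-V/def2-TZVP on geometries from B3LYP-D3(BJ)/def2-SVP in the gas phase wherever nothing else is named, with each barrier counted from the reactant at its lowest located minimum. How high, then, is the climb across the five groups? In rising order of the barrier in electronic energy above the reactant at its lowest located minimum at ωB97M-V/def2-TZVP//B3LYP-D3(BJ)/def2-SVP in the gas phase: the isopropoxy member, 13.7 kcal/mol, and the difluoromethyl member, 13.8 kcal/mol, and the ethyl member, 13.8 kcal/mol, and the propyl member, 13.8 kcal/mol, and the ethoxycarbonyl member, 13.9 kcal/mol, about the same. The calculation finds a range of 0.2 kcal/mol between the lowest and the highest value of the barrier in electronic energy above the reactant at its lowest located minimum at ωB97M-V/def2-TZVP//B3LYP-D3(BJ)/def2-SVP in the gas phase in the series.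

The reaction energy is the next quantity to set beside these barriers. What does each ring closure give, from the open azide to the ring product? In rising order of the reaction energy in electronic energy between the separate, relaxed molecules of the two sides at ωB97M-V/def2-TZVP//B3LYP-D3(BJ)/def2-SVP in the gas phase: the isopropoxy member, -23.7 kcal/mol, and the ethyl member, -23.6 kcal/mol, and the propyl member, -23.6 kcal/mol, and the ethoxycarbonyl member, -23.4 kcal/mol, and the difluoromethyl member, -23.3 kcal/mol, about the same.

There remains the new bond itself, and how much of it exists at the saddle point. For this measure, the bond orders are of Wiberg's kind, in the IAO basis, at B3LYP-D3(BJ)/def2-SVP. For the group joined through oxygen, N6-N5 has covered 23% of the way to its product bond order at the transition state of the isopropoxy member, and for the group with the carbonyl carbon, N6-N5 has covered 23% of the way to its product bond order at the transition state of the ethoxycarbonyl member. In the two chains of carbon and hydrogen, N6-N5 has covered 23% of the way to its product bond order at the transition state of the ethyl member, and N6-N5 has covered 23% of the way to its product bond order at the transition state of the propyl member. With the two fluorines in place, N6-N5 has covered 23% of the way to its product bond order at the transition state of the difluoromethyl member. As for where the saddle point lies along the path, the transition state is early in all five members.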